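`[N-:5]=[N+:6]=[O:1].FC(F)(F)c1ccc([C:7]#[CH:2])cc1`

How does nitrous oxide end up in a ring with this alkyne, and how is the reaction energy of that step corrected?

Start with the ring of five atoms in which the bonds change, taken in order round it: O1, N6, N5, C7 and C2. The step as drawn is `[N-:5]=[N+:6]=[O:1].FC(F)(F)c1ccc([C:7]#[CH:2])cc1>>FC(F)(F)c1ccc(-[c:7]2[n:5][n:6][o:1][cH:2]2)cc1`. The step drawn here, read from left to right, is a 1,3-dipolar cycloaddition of nitrous oxide to an alkyne.

On the left stand two separate molecules. The first is nitrous oxide, `[N-:5]=[N+:6]=[O:1]`, an open chain of three atoms with N6 in the middle, O1 at one end and N5 at the other. It is drawn with two double bonds, O1-N6 and N6-N5, a formal positive charge on N6 and a formal negative charge on N5. The second is `[CH:2]#[C:7]c1ccc(C(F)(F)F)cc1`, a terminal alkyne: C2 and C7 share a triple bond, C2 carries a hydrogen, and C7 carries a benzene ring with a trifluoromethyl group para to it.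

On the right stands one molecule, `FC(F)(F)c1ccc(-[c:7]2[cH:2][o:1][n:6][n:5]2)cc1`, with no formal charge anywhere. Two bonds are new. O1-C2 forms at the carbon that bears the hydrogen, and N5-C7 forms at the carbon that bears the benzene ring. No drawn bond breaks. The double bonds O1-N6 and N6-N5 and the triple bond C2-C7 are gone as drawn; each of these atom pairs stays bonded, now as a bond of the new ring.

In this class two molecules become one; the two reaction energies told here are taken between the separate, relaxed molecules of the two sides, as the product side's energy less the reactant side's; energies, geometries and harmonic frequencies alike come from B3LYP-D3(BJ)/def2-SVP, gas phase. This step's reaction energy: -44.4 kcal/mol in electronic energy, -40.9 kcal/mol with zero-point energy; the correction is +3.5 kcal/mol. Zero-point energy is what vibrations hold even at absolute zero, and the correction is its change from the reactant side to the product side; two molecules end as one, so free motion has turned into further vibrations, and the product side holds more zero-point energy. Over 30,156 computed steps of every class in which two molecules become one (up to 28 non-hydrogen atoms), the correction has a median of +4.5 kcal/mol, and four in five lie between +3.4 kcal/mol and +5.6 kcal/mol; where no class is known, the rule by the count of molecules serves: add 4.5 kcal/mol to the electronic reaction energy and keep a margin of 1.1 kcal/mol. That margin comes from the classes counted, most of them cycloadditions, and holds less often outside them. Among 119 counted steps of this class the median correction is +3.6 kcal/mol; +3.3 kcal/mol to +3.8 kcal/mol holds four in five; this step's own correction lies inside that range. For a further step of the class: add 3.6 kcal/mol to its electronic reaction energy to obtain the one with zero-point energy; margin 0.3 kcal/mol, and at least four in five of the counted corrections lie that near the median; a margin here is on the correction alone, not on the reaction energy's own accuracy. Worked on this step, the rule by the count of molecules gives -39.9 kcal/mol; the calculation has -40.9 kcal/mol; the two lie 1.0 kcal/mol apart, inside the count's margin of 1.1 kcal/mol. By the class's rule the estimate is -44.4 kcal/mol plus 3.6 kcal/mol, or -40.8 kcal/mol: a gap of 0.1 kcal/mol to the computed -40.9 kcal/mol, inside that rule's margin of 0.3 kcal/mol; here the class's rule comes nearer.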